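Start with what the drawings show. In `COC/[CH:1]=[CH:9]/[CH:3]=[CH2:6]` the methoxymethyl group sits on C1, at one end of a chain of four carbons, and C6 at the other end is a plain methylene end. C9 and C3 lie between them and carry hydrogen alone. In `N#C/[CH:2]=[CH:7]\C#N` one cyano group sits on C2 and one on C7, and the two stand cis across the double bond.

What has to happen to these two molecules? C6 must bond to C2 and C1 must bond to C7, so C6-C2 and C1-C7 form and a ring of six atoms closes. That ring runs C1, C9, C3, C6, C2, C7 and back to C1. C3-C9 rises to a double bond. C6-C3 drops to a single bond, C9-C1 drops to a single bond, and C2-C7 drops to a single bond.

Is there one way to do this? The calculation follows two paths, and the list of bonds is the same for both. They go by different names: `COC/[CH:1]=[CH:9]/[CH:3]=[CH2:6].N#C/[CH:2]=[CH:7]\C#N>>COC[C@@H:1]1[CH:9]=[CH:3][CH2:6][C@H:2](C#N)[C@@H:7]1C#N` is the endo path and `COC/[CH:1]=[CH:9]/[CH:3]=[CH2:6].N#C/[CH:2]=[CH:7]\C#N>>COC[C@H:1]1[CH:9]=[CH:3][CH2:6][C@H:2](C#N)[C@@H:7]1C#N` is the exo path. Comparing the two products as drawn, the difference lies in the configuration at C1. What the drawings cannot give is an energy or a length, and each of those has to come from the calculation. What could tell the two paths apart, with identical bonds in both?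

The forecaster reasoned that the endo arrangement would bring both cyano groups close to C9 and C3. It thought that they could interact there with the growing electron density. It judged that slender, linear groups would cost very little in repulsion. The forecaster reasoned that the exo arrangement would lose this overlap, and it argued that nothing in either path would offset the attraction. The forecaster expected that the endo path would have the lower barrier, and it guessed a figure for the gap.

What do the energies mean here? What follows is electronic energy at ωB97M-V/def2-TZVP on geometries from B3LYP-D3(BJ)/def2-SVP in the gas phase wherever nothing else is named, with each barrier counted from the separated molecules. On the order of the two barriers, the blind forecast that the endo path would have the lower barrier holds: the barrier in electronic energy above the separated molecules at ωB97M-V/def2-TZVP//B3LYP-D3(BJ)/def2-SVP in the gas phase on the exo path, 14.2 kcal/mol, is higher than that on the endo path, 13.1 kcal/mol. The blind forecast of 1.5 kcal/mol for the gap by which the endo path would lie below the other, both barriers taken in electronic energy above the separated molecules at ωB97M-V/def2-TZVP//B3LYP-D3(BJ)/def2-SVP in the gas phase, came out 0.4 kcal/mol too large, which counts as a hit.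

A sceptic wants the gap itself stated plainly. What exactly separates the two barriers? The barrier in electronic energy above the separated molecules at ωB97M-V/def2-TZVP//B3LYP-D3(BJ)/def2-SVP in the gas phase of the endo path lies 1.1 kcal/mol below that of the exo path. The endo path is favoured over the exo path, of the paths computed.

Does the closed ring differ in energy between the two paths? The reaction energy in electronic energy between the separate, relaxed molecules of the two sides at ωB97M-V/def2-TZVP//B3LYP-D3(BJ)/def2-SVP in the gas phase on the exo path, -50.8 kcal/mol, and that on the endo path, -50.9 kcal/mol, are about the same.

Now the geometry: what does each transition state look like? Any statement on the progress of a bond needs a definition, and here the bond orders are of Wiberg's kind, in the IAO basis, at B3LYP-D3(BJ)/def2-SVP. Take the endo path: C6-C2 at the endo transition state, 2.21 Å, is shorter than C1-C7, 2.30 Å. Turning to the exo path, C1-C7 at the exo transition state, 2.31 Å, is longer than C6-C2, 2.22 Å. How far have the two new bonds come on the exo path? At the exo transition state, C6-C2 and C1-C7 are about equally far along. Set side by side, the two paths are about the same in the C6-C2 distance, the C1-C7 distance, the share of its change in bond order that C6-C2 has made and the share of its change in bond order that C1-C7 has made, all at the transition state.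

Where on the reaction path do these saddle points stand? The transition state is early in both paths.

One question remains for a sceptic: how far does the gap hang on the method used? The barrier in electronic energy above the separated molecules at B3LYP-D3(BJ)/def2-SVP in the gas phase on the exo path, 7.9 kcal/mol, and that on the endo path, 7.2 kcal/mol, are about the same.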